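`N#CC[N:1]=[N+:6]=[N-:9].C[C:5](C1CC1)=[CH2:7]`

The bonds that have to be made are N1-C7 and N9-C5: each new bond joins one end of the azide to one carbon of the alkene, and the atoms N1, N6, N9, C5 and C7 close into a ring. In the same step N1-N6 drops to a single bond and C7-C5 drops to a single bond. N6-N9 is drawn as a double bond on both sides of the reaction arrow.

The azide is `N#CC[N:1]=[N+:6]=[N-:9]`, a chain of three nitrogens in which N6 carries the formal positive charge and N9 the formal negative charge. N1, at the other end of the chain, bears a methylene group, and that methylene bears a cyano group, so the methylene stands between N1 and the cyano group. The alkene is `C[C:5](C1CC1)=[CH2:7]`. Its double bond runs between C5 and C7. C7 is a methylene end with two hydrogens. C5 carries two groups, a methyl group and a cyclopropyl group, whose three-membered ring is attached through one of its carbons.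

The product is `C[C@:5]1(C2CC2)[N:9]=[N:6][N:1](CC#N)[CH2:7]1`, a triazoline: a five-membered ring with three nitrogens and two carbons. The ring runs from N1 through N6, N9, C5 and C7 and back to N1, and its one double bond lies between N6 and N9. The formal charges of the azide are gone. The cyanomethyl group stays on N1, now a ring nitrogen bonded to N6 and C7. C7 is the ring methylene, between N1 and C5. C5 is a saturated ring carbon with four different neighbours: N9, C7, the methyl group and the intact cyclopropyl group. The product is drawn with one configuration at this centre.

For this reaction's class there is a card, counted over 46 reactions that we computed ourselves; as drawn, each is a 1,3-dipolar cycloaddition of an azide to an alkene, and each has a path that joins its two ends; all of them are computed here along the path that bonds the substituted carbon of the alkene to the terminal nitrogen of the azide, and pair an azide with a 1,1-disubstituted alkene. At ωB97M-V/def2-TZVP//B3LYP-D3(BJ)/def2-SVP in the gas phase, all energies are electronic; a barrier counts from the separated molecules. On the card the middle eight tenths of the barriers run from 15.7 kcal/mol to 22.0 kcal/mol, around a median of 19.2 kcal/mol. As an estimate for a member left out, the median of the others has a mean absolute error of 2.5 kcal/mol; for 33% of the members it lies within two kcal/mol. Made without this reaction, the estimate is 19.2 kcal/mol. The calculation gives a barrier of 18.9 kcal/mol. Against the card's middle eight tenths this barrier lies inside the span. The estimate is 0.3 kcal/mol too high; this miss is smaller than the card's mean error, 2.5 kcal/mol. At the saddle point, N1-C7: between 2.02 Å and 2.18 Å in eight of ten of the card's reactions, 2.12 Å by the card's estimate, 2.18 Å in the calculation; N9-C5: between 2.14 Å and 2.28 Å in eight of ten of the card's reactions, 2.19 Å by the card's estimate, 2.18 Å in the calculation. Judged by how far the bond changes have come, the transition state is early.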